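In the step `CO/[C:9]([CH:4]=[CH2:7])=[CH:5]\CCC/[CH:8]=[CH:3]/C(F)(F)F>>CO[C:9]1=[CH:4][CH2:7][C@H:3](C(F)(F)F)[C@H:8]2CCC[C@H:5]12`, a methoxy group sits on C9 and a trifluoromethyl group sits on C3. The reactant is an open chain with two unsaturated sections. One is a diene of four carbons, running from the methylene end C7 through C4 and C9 to C5, with its double bonds at C7-C4 and C9-C5. The other is a single alkene, C3-C8, whose carbon C3 carries the trifluoromethyl group and one hydrogen. Three methylene groups link C5 to C8, so the diene and the alkene belong to one molecule. C7 has two hydrogens and no other substituent, and C4 carries one hydrogen.

Reading across to the product, C7-C3 forms at one end of the diene and C5-C8 forms at the other. These are the two new bonds, and C9 is an end of neither of them: the methoxy group stays on C9. The trifluoromethyl group stays on C3, which is an end of C7-C3. C7-C4 drops to a single bond, C9-C5 drops to a single bond, C3-C8 drops to a single bond, and C4-C9 rises to a double bond. The one carbon-carbon double bond of the product therefore lies between C4 and C9, with the methoxy group at C9. The product as drawn is bicyclic: a six-membered ring of C9, C4, C7, C3, C8 and C5 shares the C5-C8 bond with a five-membered ring made of C5, C8 and the three methylene carbons. C3, C8 and C5 are its three stereocentres. How high is the saddle point between these two structures?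

Energies are electronic, at B3LYP-D3(BJ)/def2-SVP; the barrier is counted from the minimum at the reactant end of the path; each number in a solvent rests on single points at the gas-phase geometries and is set against the gas phase; 0.5 kcal/mol or less counts as about the same. Between the open chain and the bicyclic product, the calculation finds a barrier of 17.5 kcal/mol in the gas phase. In the conductor-like model acetonitrile lowers the barrier by 0.2 kcal/mol and toluene lowers it by 0.1 kcal/mol: both count as about the same as in the gas phase. In SMD acetonitrile lowers the barrier by 0.2 kcal/mol and toluene lowers it by 0.1 kcal/mol: both count as about the same as in the gas phase. The conductor-like model and SMD lie within 0.5 kcal/mol of each other in the barrier, for each solvent. The charges are IAO charges. The labelled atoms are, as drawn, the four diene carbons C7, C4, C9 and C5 and the two alkene carbons C3 and C8: C7-C3 and C5-C8 form there, C7-C4, C9-C5 and C3-C8 drop to single bonds, and C4-C9 rises to a double bond. The labelled atoms bear about as much charge, whatever its sign, at the transition state as at the reactant end of the path. Take 100 steps computed alike whose labelled atoms bear about as much charge, signs aside, at the transition state: acetonitrile in the conductor-like model lowers the barrier in 47 of them, leaves it about the same in 35 and raises it in 18; this step is among the 35 with about the same barrier; in SMD acetonitrile leaves this step's barrier about the same.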